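The reactant `CO[C:5](=O)[C@@:7]1(C)[CH:1]=[CH:2][C:9](c2ncco2)=[CH:4]1` is a cyclopentadiene with an ester group and a methyl group on its one saturated ring carbon. That carbon is C7, and the ester carbon attached to it is C5. The neighbouring ring carbon C4 bears one hydrogen and is doubly bonded to C9, which holds the oxazole ring. In the product `CO[C:5](=O)[C@H:4]1[C:7](C)=[CH:1][CH:2]=[C:9]1c1ncco1`, C4 carries the ester group and the hydrogen, while C7 keeps its methyl group and has become an alkene carbon. C5-C4 forms and C5-C7 breaks. Around the ring, C7-C1 and C9-C2 each rise to a double bond, while C4-C9 and C2-C1 each drop to a single bond.

The step drawn here, read from left to right, is a [1,5]-sigmatropic shift of an acyl group around a cyclopentadiene ring.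

The forecaster reasoned that a carbonyl carbon should migrate across such a ring more easily than an alkyl group or hydrogen. It pictured the carbonyl pi system reaching both ring termini in a bridged arrangement. It reasoned that the ester's oxygens should make C5 less electrophilic than a simple acyl carbon. It expected a barrier somewhat above that of a ketone shift. The forecaster also expected the product to lie below the reactant in energy. It reasoned that the methyl group would end up on an alkene carbon, and it judged that the quaternary centre would give way to a tertiary carbon bearing hydrogen. It expected the oxazole ring to stay conjugated with the diene. It expected no large net change from the ester, which would pass from one saturated carbon to another.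

What follows is electronic energy at ωB97M-V/def2-TZVP on geometries from B3LYP-D3(BJ)/def2-SVP in the gas phase wherever nothing else is named, with each barrier counted from the minimum at the reactant end of the path. The calculation finds a 28.5 kcal/mol barrier in electronic energy above the minimum at the reactant end of the path at ωB97M-V/def2-TZVP//B3LYP-D3(BJ)/def2-SVP in the gas phase. The blind forecast of 27.0 kcal/mol for the barrier in electronic energy above the minimum at the reactant end of the path at ωB97M-V/def2-TZVP//B3LYP-D3(BJ)/def2-SVP in the gas phase came out 1.5 kcal/mol too low, which counts as a hit.

The same saddle point can be quoted in other kinds of energy. Zero-point energy comes in with a 27.1 kcal/mol barrier in electronic energy with zero-point energy above the minimum at the reactant end of the path at ωB97M-V/def2-TZVP//B3LYP-D3(BJ)/def2-SVP in the gas phase. Enthalpy comes next, with a 27.0 kcal/mol barrier in enthalpy above the minimum at the reactant end of the path at ωB97M-V/def2-TZVP//B3LYP-D3(BJ)/def2-SVP in the gas phase. Free energy brings a 27.8 kcal/mol barrier in free energy (harmonic, 1 atm) above the minimum at the reactant end of the path at ωB97M-V/def2-TZVP//B3LYP-D3(BJ)/def2-SVP in the gas phase. The treatment of low modes after Grimme places each vibration's entropy between that of a harmonic oscillator and that of a free rotor, closer to the rotor the softer the vibration, and leaves zero-point energy and enthalpy harmonic. That treatment yields a 27.4 kcal/mol barrier in free energy (low modes after Grimme, 1 atm) above the minimum at the reactant end of the path at ωB97M-V/def2-TZVP//B3LYP-D3(BJ)/def2-SVP in the gas phase. Moving the standard state gives a 27.8 kcal/mol barrier in free energy (harmonic, 1 M) above the minimum at the reactant end of the path at ωB97M-V/def2-TZVP//B3LYP-D3(BJ)/def2-SVP in the gas phase, and with the low-mode treatment it gives a 27.4 kcal/mol barrier in free energy (low modes after Grimme, 1 M) above the minimum at the reactant end of the path at ωB97M-V/def2-TZVP//B3LYP-D3(BJ)/def2-SVP in the gas phase.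

Now the geometries stay and the level changes. With the saddle point and the minima on both sides kept as optimised at B3LYP-D3(BJ)/def2-SVP, the barrier in electronic energy above the minimum at the reactant end of the path in the gas phase comes to 25.9 kcal/mol at B3LYP-D3(BJ)/def2-SVP, 27.0 kcal/mol at M06-2X/def2-TZVP, 28.1 kcal/mol at ωB97X-D/6-311+G(d,p), 27.4 kcal/mol at ωB97X-D/def2-SVP and 28.5 kcal/mol at ωB97M-V/def2-TZVP. In electronic energy in the gas phase, the change from B3LYP-D3(BJ)/def2-SVP to M06-2X/def2-TZVP//B3LYP-D3(BJ)/def2-SVP raises the barrier, counted from the minimum at the reactant end of the path, by 1.1 kcal/mol. In electronic energy in the gas phase, the change from B3LYP-D3(BJ)/def2-SVP to ωB97X-D/def2-SVP//B3LYP-D3(BJ)/def2-SVP raises the barrier, counted from the minimum at the reactant end of the path, by 1.5 kcal/mol, and in electronic energy in the gas phase, the change from B3LYP-D3(BJ)/def2-SVP to ωB97X-D/6-311+G(d,p)//B3LYP-D3(BJ)/def2-SVP raises the barrier, counted from the minimum at the reactant end of the path, by 2.2 kcal/mol.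

The step ends with a -5.3 kcal/mol reaction energy in electronic energy between the minima at the two ends of the path at ωB97M-V/def2-TZVP//B3LYP-D3(BJ)/def2-SVP in the gas phase. The step also shows a -7.0 kcal/mol reaction energy in electronic energy between the minima at the two ends of the path at B3LYP-D3(BJ)/def2-SVP in the gas phase. The blind forecast of -4.0 kcal/mol for the reaction energy in electronic energy between the minima at the two ends of the path at ωB97M-V/def2-TZVP//B3LYP-D3(BJ)/def2-SVP in the gas phase came out 1.3 kcal/mol too high, which counts as a hit.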